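`O=C(C(F)(F)F)[C:1]1=[CH:4][C@H:10]2[CH:9]=[CH:11][C@@H:5]1[CH2:6][CH2:3]2`

The question is which bonds change in this step and how far its barrier is corrected. A trifluoroacetyl group sits on the alkene carbon C1 of the reactant in `O=C(C(F)(F)F)[C:1]1=[CH:4][C@H:10]2[CH:9]=[CH:11][C@@H:5]1[CH2:6][CH2:3]2>>O=C(C(F)(F)F)[c:1]1[cH:4][cH:10][cH:9][cH:11][cH:5]1.[CH2:6]=[CH2:3]`. As drawn, from left to right, this step is a retro-Diels-Alder loss of an alkene from a bicyclooctadiene to an arene.

C1 carries that group, a double bond to C4 and a single bond to the bridgehead C5. C4 carries one hydrogen and is bonded to the other bridgehead, C10. Each bridgehead carries one hydrogen. Three bridges join C10 and C5: C4 and C1, with their double bond; C9 and C11, with another double bond and one hydrogen on each carbon; and the saturated pair C3 and C6, two methylene groups. The acyl group stands on one alkene bridge, next to C5; the other two bridges carry hydrogen alone.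

The two bonds that break are C10-C3 and C5-C6, the links of the saturated bridge to the bridgeheads. C6-C3 rises to a double bond, and these two methylene carbons leave as ethene. In the six-membered ring of C1, C4, C10, C9, C11 and C5, the four bonds drawn single, C10-C4, C10-C9, C1-C5 and C5-C11, gain double-bond character, and the two drawn double, C4-C1 and C11-C9, become bonds of the new benzene ring. That ring bears the trifluoroacetyl group on C1 and one hydrogen on each of its other five carbons.

Counted from the reactant at its lowest located minimum; in this class one molecule passes through the saddle point; all at B3LYP-D3(BJ)/def2-SVP in the gas phase, the geometries and harmonic frequencies too. Zero-point energy is what a molecule's vibrations keep at absolute zero; a barrier takes in its change from starting point to saddle point. The barrier goes from 29.0 kcal/mol in electronic energy to 26.2 kcal/mol with zero-point energy: by -2.8 kcal/mol. 113 reactions of the class are counted: their median correction is -2.7 kcal/mol, and four of five run from -3.0 kcal/mol to -2.5 kcal/mol. Taking 2.7 kcal/mol off the electronic barrier of each of these reactions gave the one with zero-point energy to within 0.3 kcal/mol in at least four cases in five: the margin to keep. 29.0 kcal/mol less 2.7 kcal/mol leaves 26.3 kcal/mol; computed: 26.2 kcal/mol; the gap, 0.1 kcal/mol, lies inside the margin.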